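At the reactant end of the path every bond stands as drawn on the left of this scheme: `c1coc(-[c:3]2[n:6][n:7][cH:11][n:4][n:8]2)n1.[CH:9]#[CH:5]>>c1coc([C@@:3]23[N:6]=[N:7][C@@H:11]([N:4]=[N:8]2)[CH:9]=[CH:5]3)n1`. As drawn, from left to right, this step is a Diels-Alder reaction of an azine with an alkyne. Take the left side apart. `[cH:11]1[n:7][n:6][c:3](-c2ncco2)[n:8][n:4]1` holds a six-membered ring of four nitrogens and two carbons, and the two carbons, C3 and C11, face each other across that ring. C3 is bonded to N6 and N8, and C11 is bonded to N7 and N4. N6 is joined to N7, and N8 is joined to N4. C3 also carries a five-membered ring with one oxygen and one nitrogen, while C11 carries a hydrogen. The partner, `[CH:9]#[CH:5]`, is the smallest alkyne: C9 and C5 share a triple bond, and each has one hydrogen.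

Now the right side. C11 is joined to C9 and C3 is joined to C5. Those are the two bonds that form, and no atom leaves in this step. C3 and C11 end up linked by three bridges of two atoms each: N6 and N7, N8 and N4, C5 and C9. Each bridge is drawn with a double bond. N4-N8 rises to a double bond, and so does N7-N6. C11-N4, N8-C3, C11-N7 and N6-C3 drop to single bonds. C9-C5 is drawn triple on the left and double on the right.

Now for the path itself. Here the level is B3LYP-D3(BJ)/def2-SVP in the gas phase, energies are told in electronic energy and a barrier is measured from the complex of the two partners, save where something else is named. The charges are IAO charges and the bond orders are of Wiberg's kind, in the IAO basis. The two bonds to follow are C11-C9 and C3-C5. How long are they partway up the climb? The point at 26% of the stretch of the path in which the bonds change has an electronic energy at B3LYP-D3(BJ)/def2-SVP in the gas phase of 15.1 kcal/mol above the complex of the two partners, with 2.36 Å for C11-C9 (bond order 0.16), 2.39 Å for C3-C5 (0.14).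

Where does the transition state lie? 43% of the stretch of the path in which the bonds change lies before the transition state. How high is it? The climb comes out as a barrier of 18.2 kcal/mol at B3LYP-D3(BJ)/def2-SVP in the gas phase, in electronic energy, above the complex of the two partners. Beside it stands a barrier of 19.7 kcal/mol at ωB97M-V/def2-TZVP//B3LYP-D3(BJ)/def2-SVP in the gas phase, in electronic energy, above the complex of the two partners. How far have the two forming bonds come at that point? At the transition state the two forming bonds stand, on average, at 31% of their change in bond order; under 40% counts as early and over 60% as late, so it is early; the per cent of the stretch measures something else, the place on the way. The path has a single stage.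

Back to C9 and C5, the two alkyne carbons, and to their partners in the ring, C11 and C3. The point at 50% of the stretch of the path in which the bonds change has an electronic energy at B3LYP-D3(BJ)/def2-SVP in the gas phase of 17.5 kcal/mol above the complex of the two partners, with 2.07 Å for C11-C9 (bond order 0.43), 2.14 Å for C3-C5 (0.39). The point at 50% of that stretch is not the path's end: its energy stands 55.2 kcal/mol above the minimum at the product end of the path. For the whole step the calculation gives a reaction energy of -37.7 kcal/mol at B3LYP-D3(BJ)/def2-SVP in the gas phase, in electronic energy, between the minima at the two ends of the path.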